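`C[C@H:5]1[CH:8]=[C:3](C2CCC2)[CH2:6][S:1]1(=O)=O>>C/[CH:5]=[CH:8]/[C:3](C1CCC1)=[CH2:6].O=[S:1]=O`

`C[C@H:5]1[CH:8]=[C:3](c2ccncc2)[CH2:6][S:1]1(=O)=O>>C/[CH:5]=[CH:8]/[C:3](c1ccncc1)=[CH2:6].O=[S:1]=O`

Read from left to right, both reactions drawn here are of one class: each is a cheletropic loss of sulfur dioxide from a 3-sulfolene to a diene.

Both reactions share one skeleton and one set of bond changes. Each reactant is a five-membered ring of four carbons and one sulfur, and the sulfur carries two oxygens. In the labels of the drawing, S1 is bonded to C5 and C6, C5 bears a methyl group, and the ring double bond joins C8 and C3. In the cyclobutyl member and the 4-pyridyl member alike, two bonds break, C5-S1 and C6-S1, and the drawing marks no new bond between atoms that were apart. C5-C8 rises to a double bond, C3-C6 rises to a double bond, and C8-C3 drops to a single bond. The one group that differs stands on C3: a cyclobutyl ring in the cyclobutyl member, and in the 4-pyridyl member a pyridine ring joined through the carbon opposite its nitrogen. C3 holds no bond to S1 and keeps all three of its carbon neighbours. It sits next to C6, one of the two carbons that part from S1, and next to C8, which lies between it and C5. The products of each reaction are sulfur dioxide and an open-chain diene that keeps the methyl group on C5 and the varied group on C3.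

Which barrier is the lower is said only for gaps over 1.0 kcal/mol; either member's barrier starts from the reactant at its lowest located minimum; both levels are asked on one set of geometries, optimised at B3LYP-D3(BJ)/def2-SVP; all barriers here are electronic energies in the gas phase.

At B3LYP-D3(BJ)/def2-SVP, the cyclobutyl member has a barrier of 19.7 kcal/mol and the 4-pyridyl member one of 19.9 kcal/mol: 0.2 kcal/mol apart, and so too close to call.

The cyclobutyl member's barrier stands at 34.5 kcal/mol and the 4-pyridyl member's at 32.5 kcal/mol at ωB97M-V/def2-TZVP: the 4-pyridyl member has the lower one, by 2.0 kcal/mol.

Set against B3LYP-D3(BJ)/def2-SVP, ωB97M-V/def2-TZVP moves the cyclobutyl member's barrier by +14.8 kcal/mol and the 4-pyridyl member's by +12.6 kcal/mol; the gap between the two, counted as the 4-pyridyl member's barrier less the cyclobutyl member's, changes from +0.2 kcal/mol to -2.0 kcal/mol, by 2.2 kcal/mol.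

With 397 pairs of 293 reactions of this class counted, the sizes of the moves have these medians: 13.9 kcal/mol for a barrier, 0.6 kcal/mol for a gap; for eight of ten gaps the move is 1.1 kcal/mol or less; where the gap is called at B3LYP-D3(BJ)/def2-SVP, in 225 pairs, the order holds at ωB97M-V/def2-TZVP in 188, turns in none and is too close to call in 37; this pair is one of those counted.

When a further pair of the class is taken up, the gap at ωB97M-V/def2-TZVP is estimated as the gap at B3LYP-D3(BJ)/def2-SVP, plus or minus 1.1 kcal/mol in eight cases of ten; a single barrier is another matter: its median move, 13.9 kcal/mol, is at least twice the gap's, 0.6 kcal/mol; these numbers are on the change of level alone, not on how true either level is.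

Here the gap moves by 2.2 kcal/mol and so lies beyond the 1.1 kcal/mol that eight of ten keep; at B3LYP-D3(BJ)/def2-SVP the two are too close to call; at ωB97M-V/def2-TZVP the 4-pyridyl member has the lower barrier.

How often such an estimate holds was counted on some computed cases of the class; for further cases it may hold less often.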